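Which groups sit on or next to the reacting atoms of `C[C:6]#[N+:3][N-:2][C:1](c1ccc(C(F)(F)F)cc1)=[CH2:7]>>C[C:6]1=[N:3][N:2]=[C:1](c2ccc(C(F)(F)F)cc2)[CH2:7]1`? C6 carries a methyl group, and its neighbour N3 carries no substituent. C7 is a methylene end with two hydrogens. C1, the neighbour of C7, carries a phenyl ring with a trifluoromethyl group para to C1.

As drawn, from left to right, this step is a 1,5-electrocyclisation of an N-vinyl nitrile imine.

What is the reactant? It is an open-chain molecule whose five-atom backbone runs C6, N3, N2, C1, C7. C6 and N3 share a triple bond, C1 and C7 share a double bond, and N2 stands between N3 and C1, joined to each by a single bond. N3 bears a formal positive charge and N2 a formal negative charge, and the molecule as a whole is neutral.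

What is the product? It is a five-membered ring of three carbons and two adjacent nitrogens, with no formal charges on any atom. C7 stands in this ring as a methylene group between C1 and C6, and the two nitrogens occupy the opposite side of the ring.

Which bonds are new, and which are gone? C6-C7 forms, and this new bond joins the two ends of the backbone. No bond breaks outright. C1-C7 drops to a single bond, N2-C1 rises to a double bond, and C6-N3 drops to a double bond.

Only the level of the energy changes: the geometries are those of B3LYP-D3(BJ)/def2-SVP; by reaction energy is meant the difference between the reactant and the product, each at its lowest located minimum; the energies are electronic, in the gas phase. At B3LYP/def2-SVP this step's reaction energy is -39.7 kcal/mol; at B3LYP-D3(BJ)/def2-SVP it is -40.8 kcal/mol; the shift is -1.1 kcal/mol. Within the class, over 133 counted steps, shifts run from -2.1 kcal/mol to -0.7 kcal/mol in eight cases of ten, with a median of -1.5 kcal/mol; this step is among those counted and lies inside that span. With a further step of this class in hand, its reaction energy at B3LYP/def2-SVP less 1.5 kcal/mol stands for the one at B3LYP-D3(BJ)/def2-SVP, allowing 0.8 kcal/mol, as far as that span reaches from the median; such a margin covers the move from one level to the other and says nothing of the error left at the second. Worked on this step, -39.7 kcal/mol less 1.5 kcal/mol makes -41.2 kcal/mol; at B3LYP-D3(BJ)/def2-SVP the calculation gives -40.8 kcal/mol, a gap of 0.4 kcal/mol, inside the margin. On the same geometries the more reliable ωB97M-V/def2-TZVP gives this step a reaction energy of -51.2 kcal/mol.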